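In `C[C:7](=[O:5])[CH:3]=[C:8]=[O:2].CS[C:9]#[CH:4]>>CS[c:9]1[o:5][c:7](C)[cH:3][c:8](=[O:2])[cH:4]1` the bonds that have to be made are O5-C9 and C8-C4, and no bond has to break outright. The left-hand partner, `C[C:7](=[O:5])[CH:3]=[C:8]=[O:2]`, carries a ketone oxygen, O5, on C7, and C7 is joined through C3 to the ketene carbon C8, which bears O2. Read along this chain, O5, C7, C3 and C8 make a four-atom unit with an oxygen at one end and a carbon at the other. The second partner, `[CH:4]#[C:9]SC`, is a terminal alkyne: C9 carries the methylthio group and C4 carries the hydrogen. The two ends of the four-atom unit have to bond to the two alkyne carbons: O5 to C9, the carbon with sulfur, and C8 to C4, the terminal carbon. `CS[c:9]1[cH:4][c:8](=[O:2])[cH:3][c:7](C)[o:5]1` is a six-membered ring with one oxygen atom in it. That ring runs O5, C9, C4, C8, C3, C7 and back to O5. The double bonds of the chain have to shift for this ring to close. O5-C7 drops to a single bond, C3-C8 drops to a single bond, and C7-C3 rises to a double bond. C9-C4 goes from triple to double as drawn. C8-O2 is drawn double on both sides, but C8 itself goes from a ketene carbon with two double bonds to a ring carbonyl carbon. The methyl group stays on C7 and the methylthio group stays on C9. C3 and C4 each keep their one hydrogen, so no hydrogen has to move, and every atom of both partners ends up in the ring product. What remains to ask is how high the barrier to this reorganisation is.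

Energies are electronic, at B3LYP-D3(BJ)/def2-SVP; the barrier is counted from the complex of the two partners; each number in a solvent rests on single points at the gas-phase geometries and is set against the gas phase; 0.5 kcal/mol or less counts as about the same. The calculation finds a barrier of 11.9 kcal/mol in the gas phase. Acetonitrile raises the barrier by 1.0 kcal/mol in the conductor-like model and raises it by 1.0 kcal/mol in SMD. Toluene raises the barrier by 0.5 kcal/mol in the conductor-like model and leaves it unchanged to the tenth of a kcal/mol in SMD: both count as about the same as in the gas phase. Between the two solvents in the conductor-like model the barrier differs by 0.5 kcal/mol, which counts as about the same. By charge is meant the IAO charge. The labelled atoms are, as drawn, O5, C7, C3, C8 and O2 from one partner and C9 and C4 from the other, and the bonds that change at them are O5-C9, C8-C4, C7-C3, O5-C7, C3-C8, C9-C4 and C8-O2. The labelled atoms bear 0.11 e less charge, whatever its sign, at the transition state than at the reactant end of the path. In every 100 steps computed alike whose labelled atoms bear over 0.10 e less charge, signs aside, at the transition state, acetonitrile in the conductor-like model lowers the barrier in 30, raises it in 35 and leaves it about the same in 35: this step belongs to the 35 with the higher barrier; in SMD acetonitrile raises this step's barrier.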